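Let us start with the bonds. In `CC(=O)OC[C:2]1([Se@:9](C)=[O:1])CC[CH2:7]1>>CC(=O)OC[C:2]1=[CH:7]CC1.C[Se:9][OH:1]` we have to make H7-O1, and we have to break H7-C7 and C2-Se9. Let us read the left-hand side slowly. The reactant holds a four-membered carbon ring. C2 and C7 are neighbours in that ring. C2 carries Se9 and also the side chain with the ester group, and that side chain stands unchanged on the right-hand side. Se9 carries a methyl group and O1. C7 carries H7, the atom that has to reach O1. On the right-hand side C7-C2 rises to a double bond inside the ring, Se9-O1 drops to a single bond, and the smaller product holds Se9 with its methyl group, O1 and H7.

The step drawn here, read from left to right, is a selenoxide syn elimination.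

So on the board we have H7 passing from C7 to O1, and Se9 parting from C2. We want to know how high the path goes, where its top lies and how the bonds keep time with one another.

For the numbers on the board, unless the sentence names something else, read every energy as electronic energy at B3LYP-D3(BJ)/def2-SVP in the gas phase and every barrier as measured from the minimum at the reactant end of the path. For the bonds, by bond order is meant the Wiberg bond order in the IAO basis, by charge the IAO charge.

Now the chalk goes on H7, O1 and Se9. In the calculation, the point at 2% of the stretch of the path in which the bonds change has an electronic energy at B3LYP-D3(BJ)/def2-SVP in the gas phase of 3.5 kcal/mol above the minimum at the reactant end of the path, with 2.03 Å for H7-O1 (bond order 0.05), 1.11 Å for H7-C7 (0.90), 2.16 Å for C2-Se9 (0.74).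

Where does the transition state lie? The transition state is reached at 49% of the stretch of the path in which the bonds change. And how far have the three bonds moved there, counted in bond order? The three forming and breaking bonds have made 50% of their change in bond order at the transition state, on average: by that measure (under 40% early, over 60% late) it is central; where it lies on the way, in per cent of the stretch, is another measure. How high is the climb to that saddle point? The climb comes out as a barrier of 19.1 kcal/mol at B3LYP-D3(BJ)/def2-SVP in the gas phase, in electronic energy, above the minimum at the reactant end of the path, and as a barrier of 26.9 kcal/mol at ωB97M-V/def2-TZVP//B3LYP-D3(BJ)/def2-SVP in the gas phase, in electronic energy, above the minimum at the reactant end of the path.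

Do H7-C7 and H7-O1 change together along the path, or one after the other? Along the path H7-C7 and H7-O1 change together. At the transition state, which of H7-C7 and H7-O1 has come further? H7-C7 and H7-O1 are about equally far along at the transition state. What of C2-Se9 along the stretch? C2-Se9 has made half of its change by 49% of the stretch of the path in which the bonds change. The path has a single stage.

We go back to H7, C7 and Se9. On the computed path, the point at 96% of the stretch of the path in which the bonds change has an electronic energy at B3LYP-D3(BJ)/def2-SVP in the gas phase of 4.7 kcal/mol above the minimum at the reactant end of the path, with 0.98 Å for H7-O1 (bond order 0.80), 1.94 Å for H7-C7 (0.06), 2.86 Å for C2-Se9 (0.08). From the point at 96% of that stretch the energy has 7.6 kcal/mol yet to fall to the minimum at the product end of the path. The step has a -2.9 kcal/mol reaction energy at B3LYP-D3(BJ)/def2-SVP in the gas phase, in electronic energy, between the minima at the two ends of the path.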